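`O=[C:2]([CH:5]=[N+:8]=[N-:3])[CH2:7]Cc1ccoc1`

The bonds that matter, C7-C5 to be made, C7-C2 and C5-N8 to be broken, stand in the labelled reaction `O=[C:2]([CH:5]=[N+:8]=[N-:3])[CH2:7]Cc1ccoc1>>[N:3]#[N:8].O=[C:2]=[CH:5][CH2:7]Cc1ccoc1`. The step drawn here, read from left to right, is a Wolff rearrangement.

The left side holds one molecule, the diazo ketone `[N-:3]=[N+:8]=[CH:5][C:2](=O)[CH2:7]Cc1ccoc1`. Its carbonyl carbon C2 carries the oxygen and two carbon neighbours, C5 and C7. C5 is the diazo carbon: it bears one hydrogen and is bonded through C5-N8 to a chain of two nitrogens, drawn with a formal positive charge on N8 and a formal negative charge on N3. C7 is a methylene carbon, and it carries a second methylene group that ends on a furan ring. That ring has five atoms, four carbons and one oxygen, and the chain is attached to a ring carbon that has no bond to the oxygen. No bond of the furan ring or of the second methylene group changes between the two sides. The drawing fixes which bonds differ; the sequence of these changes is something it leaves open.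

The right side holds two molecules. One is dinitrogen, `[N:3]#[N:8]`: C5-N8 is lost, N8-N3 rises to a triple bond, and both formal charges are gone. The other is the ketene `O=[C:2]=[CH:5][CH2:7]Cc1ccoc1`. C7-C2 breaks and C7-C5 forms as a new bond, and C2-C5 rises to a double bond. C2 now bears two double bonds, one to the oxygen and one to C5, while C5 bears its hydrogen and C7, with the furan-bearing chain.

In this class one molecule passes through the saddle point; level, geometries and harmonic frequencies: B3LYP-D3(BJ)/def2-SVP; an ideal gas, 298.15 K, 1 atm; barriers count from the reactant at its lowest located minimum. Added here are the changes in zero-point energy and thermal enthalpy and the entropy term, which is minus the temperature times the change in entropy. 43.4 kcal/mol in electronic energy, 38.8 kcal/mol in free energy: a correction of -4.6 kcal/mol. One molecule keeps its translation and nearly all its rotation: the entropy term alone comes to -1.7 kcal/mol. In the 104 reactions counted for this class the median correction is -4.9 kcal/mol, four in five from -5.6 kcal/mol to -3.6 kcal/mol; here it lies inside that range. What to try on a further reaction of the class: take off 4.9 kcal/mol, allow a margin of 1.3 kcal/mol; at least four cases in five stayed inside that. For this reaction the median correction gives 38.5 kcal/mol, the computed barrier 38.8 kcal/mol: a gap of 0.3 kcal/mol, inside the margin.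

How often such an estimate holds was counted on some computed cases of the class; for further cases it may hold less often.

On the same geometries the more reliable ωB97M-V/def2-TZVP gives this step an electronic barrier of 33.0 kcal/mol.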